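`N#Cc1cccc([C@:9]23O[C@H:2]([CH:3]=[CH:5]2)[C:7](C(F)(F)F)=[C:8]3C(F)(F)F)c1>>N#Cc1cccc(-[c:9]2o[cH:2][cH:3][cH:5]2)c1.FC(F)(F)[C:7]#[C:8]C(F)(F)F`

`FC(F)(F)[C:7]1=[C:8](C(F)(F)F)[C@@H:9]2O[C@H:2]1[CH:3]=[CH:5]2>>FC(F)(F)[C:7]#[C:8]C(F)(F)F.o1[cH:9][cH:5][cH:3][cH:2]1`

The two reactions drawn here belong to one class: read from left to right, each is a retro-Diels-Alder loss of an alkyne from a 7-oxanorbornadiene to a furan.

The single change between the two structures is the group on C9: the 3-cyanophenyl member bears a 3-cyanophenyl ring at that atom, and the hydrogen member bears a hydrogen atom. Everything else in the two reactants is the same. Each is a bicyclic ring system with C9 and C2 as its bridgeheads, linked by three bridges: one oxygen atom, the double bond C3-C5 and the double bond C7-C8. C7 and C8 each carry a trifluoromethyl group, and C2 carries a hydrogen atom in both members. In the 3-cyanophenyl member the cyano group stands meta to the ring carbon attached to C9.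

In both members the drawing has two bonds break, C9-C8 and C2-C7, and no new bond forms between atoms that were apart. The other changes are of bond order between atoms that stay joined: C7-C8 rises to a triple bond, C3-C5 drops to a single bond, and C9-C5 and C3-C2 each rise to a double bond. The oxygen atom keeps its bonds to C9 and C2 and is the ring oxygen of the furan. The changed group sits directly on a reacting atom, C9, at one end of the breaking bond C9-C8, and it stays on C9 in the product. The 3-cyanophenyl member gives a furan bearing the 3-cyanophenyl ring on C9, and the hydrogen member gives furan itself. Both give the same alkyne, with a trifluoromethyl group on each of C7 and C8.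

The energies in both media rest on the geometries optimised in the gas phase; the numbers compared are electronic energies at B3LYP-D3(BJ)/def2-SVP; a barrier means, for both members, the height above the reactant at its lowest located minimum; no lower barrier is named where the two lie within 1.0 kcal/mol. In the gas phase the calculation gives 28.8 kcal/mol for the 3-cyanophenyl member and 32.3 kcal/mol for the hydrogen member; the 3-cyanophenyl member's is the lower by 3.5 kcal/mol. In a conductor-like polarizable continuum model of acetonitrile the barrier is 28.8 kcal/mol for the 3-cyanophenyl member and 32.8 kcal/mol for the hydrogen member: the 3-cyanophenyl member has the lower barrier, by 4.0 kcal/mol. With the change of medium the 3-cyanophenyl member's barrier moves by 0.0 kcal/mol and the hydrogen member's by +0.5 kcal/mol: the gap (the hydrogen member's barrier less the 3-cyanophenyl member's) goes from +3.5 kcal/mol to +4.0 kcal/mol and so moves by 0.5 kcal/mol. Among 202 counted pairs that 157 reactions of the class form, the same change of medium moves a barrier by 0.2 kcal/mol in the median and a pair's gap by 0.3 kcal/mol, sizes without sign; eight of ten gaps move by 0.5 kcal/mol or less; where the gap is called in the gas phase, in 95 pairs, the order holds in the conductor-like model of acetonitrile in 90, turns in none and is too close to call in 5; the count takes in this pair too. If a further pair of this class is in question, what the gap is in the gas phase serves as the estimate in the conductor-like model of acetonitrile, and eight of ten stay within 0.5 kcal/mol of that; a single barrier moves no further here than a gap: 0.2 kcal/mol in the median against 0.3 kcal/mol; how true the continuum model is lies outside these numbers. This pair's gap moves by 0.5 kcal/mol, within the allowance of 0.5 kcal/mol; the pair's order holds: the 3-cyanophenyl member has the lower barrier in the gas phase and in the conductor-like model of acetonitrile.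

How often such an estimate holds was counted on some computed cases of the class; for further cases it may hold less often.

B3LYP-D3(BJ)/def2-SVP puts the gas-phase barriers too low: on the same geometries ωB97M-V/def2-TZVP gives 35.8 kcal/mol for the 3-cyanophenyl member and 37.9 kcal/mol for the hydrogen member.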